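Student: When these two molecules meet, what has to happen, and what does it cost?

Tutor: How much of the new ring is already built when the step reaches its saddle point? Start from the drawing: `CC[N+:1](=[CH2:5])[O-:2].Cl[C:9]#[CH:3]>>CC[N:1]1[CH2:5][CH:3]=[C:9](Cl)[O:2]1`. The step drawn here, read from left to right, is a 1,3-dipolar cycloaddition of a nitrone to an alkyne. Before we go on, partner A is `[CH2:5]=[N+:1]([O-:2])CC`, which bears N1, O2 and C5, and partner B is `[CH:3]#[C:9]Cl`, which bears C3 and C9.

Now read the structures slowly. N1 carries an ethyl group, a double bond to C5 and a single bond to O2, and O2 bears the negative formal charge. In the other molecule, C9 carries the chlorine and C3 carries the hydrogen, and a triple bond joins them. Two bonds form, C5-C3 and O2-C9. The product is a five-membered ring of N1, C5, C3, C9 and O2. No atom leaves either partner. C5-N1 drops to a single bond, and C3-C9 is drawn double on the right side of the arrow.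

So what do we ask? How long are the two new bonds at the saddle point? The optimised structure has 2.24 Å for C5-C3 and 2.13 Å for O2-C9 at the transition state. The path ends with C5-C3 measuring 1.51 Å at the product end of the path and O2-C9 measuring 1.35 Å.

How far has each bond come? Here, by bond order is meant the Wiberg bond order in the IAO basis, by charge the IAO charge. On average the two forming bonds stand at 29% of their change in bond order at the transition state, and the bond order of C5-C3 at the transition state, 0.32, and that of O2-C9, 0.28, are about the same. And the bonds that were there at the start? The same structure has C5-N1 with a bond order of 1.42 at the transition state, C3-C9 with a bond order of 2.48 and N1-O2 with a bond order of 1.24.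

Where does that put the saddle point between the two ends? The transition state is early, and the path has a single stage.

Which partner gives electrons? Partner A has given up 0.08 e of charge at the transition state, and partner B has taken up 0.08 e of charge at the transition state.

Now your question of cost. From here on, energies are given in free energy (low modes after Grimme, 1 M) at B3LYP-D3(BJ)/def2-SVP in the gas phase and a barrier is counted from the separated molecules, unless something else is named. What does it take to bend each partner into shape, and what comes back from their contact? The 9.4 kcal/mol of electronic energy to distort partner A, the 11.6 kcal/mol of electronic energy to distort partner B and the electronic interaction energy of -13.0 kcal/mol between them add up to the barrier of 8.0 kcal/mol in electronic energy above the separated molecules at B3LYP-D3(BJ)/def2-SVP in the gas phase.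

How high is the climb in free energy? The barrier in free energy (low modes after Grimme, 1 M) above the separated molecules in the gas phase, always with the saddle point and the minima on both sides as optimised at B3LYP-D3(BJ)/def2-SVP, comes to 18.3 kcal/mol at B3LYP-D3(BJ)/def2-SVP, 23.6 kcal/mol at M06-2X/def2-TZVP, 22.7 kcal/mol at ωB97M-V/def2-TZVP and 24.8 kcal/mol at ωB97X-D/def2-TZVP.

And where does the step end? The calculation closes it with a -41.3 kcal/mol reaction energy between the separate, relaxed molecules of the two sides, in free energy (low modes after Grimme, 1 M) at B3LYP-D3(BJ)/def2-SVP in the gas phase.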